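Where between reactant and product does the saddle point of this step lie?

I write the step down as drawn: `c1csc([C:9]#[N+:8][O-:4])c1.C/[CH:7]=[CH:6]/CC#N>>C[C@H:7]1[O:4][N:8]=[C:9](c2cccs2)[C@@H:6]1CC#N`.

The step drawn here, read from left to right, is a 1,3-dipolar cycloaddition of a nitrile oxide to an alkene. Partner A is `[O-:4][N+:8]#[C:9]c1cccs1`, which bears O4, N8 and C9, and partner B is `C/[CH:7]=[CH:6]/CC#N`, which bears C6 and C7.

Now I read the atoms. N8 stands between C9 and O4. C9 bears a thiophene ring. C6 and C7 share the double bond. C7 bears a methyl group. C6 bears a methylene group with the cyano group on it. In the product O4 is joined to C7 and C9 to C6, so a five-membered ring closes. Two bonds form: C9-C6 and O4-C7. C6-C7 drops to a single bond. C9-N8 is drawn triple on the left and double on the right.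

I start with distance. How long are the new bonds at the transition state? The optimised structure has lengths of 2.22 Å for C9-C6 and 2.27 Å for O4-C7 at the transition state. In the product I find a C9-C6 distance of 1.52 Å at the product end of the path and an O4-C7 distance of 1.45 Å.

Next I want the bonding. By bond order is meant the Wiberg bond order in the IAO basis, by charge the IAO charge, at B3LYP-D3(BJ)/def2-SVP. The transition state carries a bond order of 0.30 for C9-C6 at the transition state and a bond order of 0.23 for O4-C7. And the two bonds drawn as multiple bonds? There I read a bond order of 2.03 for C9-N8 and a bond order of 1.60 for C6-C7.

How far has each new bond come? C9-C6 has made 30% of its change in bond order, and O4-C7 has made 25% of its change in bond order. The two forming bonds have made 28% of their change in bond order on average. I commit to the position now: the saddle point is early. How many stages does the path have? The path runs in one stage.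

Which partner gives electrons as the two meet? Partner B has given up 0.04 e of charge at the transition state, and partner A has taken up 0.04 e of charge at the transition state. Which orbital pair lies closer? The gap from the HOMO of partner A to the LUMO of partner B at B3LYP-D3(BJ)/def2-SVP, 6.1 eV, is larger than the gap from the HOMO of partner B to the LUMO of partner A at B3LYP-D3(BJ)/def2-SVP, 5.7 eV.

Now the energy. Unless something else is named, an energy here is an electronic energy at ωB97M-V/def2-TZVP on geometries from B3LYP-D3(BJ)/def2-SVP in the gas phase and a barrier is counted from the separated molecules. How high is the climb? The calculation gives a 14.2 kcal/mol barrier at ωB97M-V/def2-TZVP//B3LYP-D3(BJ)/def2-SVP in the gas phase, in electronic energy, above the separated molecules. What does it cost to bend each partner into shape, and what do the two get back from their interaction? The 20.6 kcal/mol of electronic energy to distort partner A, the 7.8 kcal/mol of electronic energy to distort partner B and the electronic interaction energy of -18.7 kcal/mol between them add up to the barrier of 9.7 kcal/mol in electronic energy above the separated molecules at B3LYP-D3(BJ)/def2-SVP in the gas phase.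

Where does the step end? It ends at a reaction energy of -51.7 kcal/mol at ωB97M-V/def2-TZVP//B3LYP-D3(BJ)/def2-SVP in the gas phase, in electronic energy, between the separate, relaxed molecules of the two sides.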